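`[CH2:5]=[S+:7][O-:3].O=C(c1ccco1)[CH:9]=[CH2:1]`

On the carbonyl carbon of each enone sits the one group that varies, and that carbon is bonded directly to C9, the inner carbon of the alkene. The 2-furyl member can stand for the drawing: `[CH2:5]=[S+:7][O-:3].O=C(c1ccco1)[CH:9]=[CH2:1]>>O=C(c1ccco1)[C@H:9]1[CH2:5][S:7][O:3][CH2:1]1`. The three-atom unit `[CH2:5]=[S+:7][O-:3]` is common to all five reactions, with C5 as its methylene end, S7 in the middle with the formal positive charge, and O3 at the other end with the formal negative charge. Its partner here is the enone `[CH2:1]=[CH:9]C(=O)c1ccco1`, in which C9 bears the carbonyl group and C1 is the terminal methylene carbon.

Two bonds form in every member: C5-C9 and O3-C1. C5-S7 drops to a single bond, and C9-C1 drops to a single bond. The drawn product `O=C(c1ccco1)[C@@H:9]1[CH2:1][O:3][S:7][CH2:5]1` holds a five-membered ring that runs through C9, C5, S7, O3 and C1, and the carbonyl group stays outside this ring, on C9. In the transition state of each member the reacting atoms form a ring of five atoms.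

Beside the 2-furyl member stand the isopropyl member with `[CH2:1]=[CH:9]C(=O)C(C)C`, the cyclopropyl member with `[CH2:1]=[CH:9]C(=O)C1CC1`, the vinyl member with `C=CC(=O)[CH:9]=[CH2:1]` and the tert-butyl member with `[CH2:1]=[CH:9]C(=O)C(C)(C)C`. The first atom of the varied group lies two bonds from C9 and three bonds from C1, and it is bonded to neither. As drawn, the members fall into two groups. In the 2-furyl and vinyl members, the carbon attached to the carbonyl carbon is itself part of a carbon-carbon double bond. In the isopropyl, cyclopropyl and tert-butyl members, that carbon is saturated; it bears two further carbons in the first two and three in the last. The 2-furyl group brings a five-membered ring containing an oxygen atom, and the cyclopropyl group a three-membered carbon ring.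

What should these differences do to the barrier? The forecaster reasoned that the enone would act as the electron-poor partner. A stronger acceptor at the carbonyl should pull the barrier down, and a group feeding electron density into the carbonyl should push it up. The forecaster argued that the vinyl group would extend the acceptor system and lower the empty orbital under attack; it reasoned that this member should come first. The two saturated alkyl groups should be nearly neutral. The forecaster reasoned that the tert-butyl member would already rest in the shape that the path requires. The isopropyl group was thought to have a weaker preference for that shape, and it should come just behind the tert-butyl group. The cyclopropyl ring was thought to act as a mild donor into the carbonyl, and it should come after the two alkyl groups. The 2-furyl ring was expected to be the strongest donor of the set. It should also give up part of its conjugation in the transition state, and the forecaster concluded that this member would have the highest barrier.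

The energies can now come in. The level is ωB97M-V/def2-TZVP//B3LYP-D3(BJ)/def2-SVP in the gas phase and the energies are given in electronic energy, unless something else is named; a barrier is counted from the separated molecules.

The blind forecast that the barriers would rise in the order the vinyl member, the tert-butyl member, the isopropyl member, the cyclopropyl member and the 2-furyl member stays open: the calculation does not settle it: in rising order of the barrier in electronic energy above the separated molecules at ωB97M-V/def2-TZVP//B3LYP-D3(BJ)/def2-SVP in the gas phase: the 2-furyl member, 15.1 kcal/mol, and the vinyl member, 15.2 kcal/mol, and the cyclopropyl member, 15.5 kcal/mol, and the isopropyl member, 15.7 kcal/mol, and the tert-butyl member, 15.7 kcal/mol, about the same. The series covers a range of 0.6 kcal/mol between the lowest and the highest value of the barrier in electronic energy above the separated molecules at ωB97M-V/def2-TZVP//B3LYP-D3(BJ)/def2-SVP in the gas phase in the series.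

The next quantity to set beside these barriers is the reaction energy. In rising order of the reaction energy in electronic energy between the separate, relaxed molecules of the two sides at ωB97M-V/def2-TZVP//B3LYP-D3(BJ)/def2-SVP in the gas phase: the cyclopropyl member, -35.2 kcal/mol, and the 2-furyl member, -35.1 kcal/mol, and the tert-butyl member, -35.0 kcal/mol, and the vinyl member, -34.9 kcal/mol, and the isopropyl member, -34.6 kcal/mol, about the same.

From the energies of the two ends of the reaction, the discussion moves to the transition states themselves. By bond order is meant the Wiberg bond order in the IAO basis, by charge the IAO charge, at B3LYP-D3(BJ)/def2-SVP. On position along the path, the transition state is early in all five members. On average the two forming bonds stand at 36% of their change in bond order at the transition state of the 2-furyl member, and on average the two forming bonds stand at 36% of their change in bond order at the transition state of the isopropyl member. On average the two forming bonds stand at 37% of their change in bond order at the transition state of the cyclopropyl member, and on average the two forming bonds stand at 37% of their change in bond order at the transition state of the vinyl member. The tert-butyl member remains: on average the two forming bonds stand at 36% of their change in bond order at the transition state of the tert-butyl member.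

How evenly do the bond changes run at that point? The calculation finds a synchronicity of 0.83 at the transition state of the 2-furyl member and a synchronicity of 0.83 at the transition state of the isopropyl member. The cyclopropyl ring comes with a synchronicity of 0.82 at the transition state of the cyclopropyl member, the vinyl group with a synchronicity of 0.80 at the transition state of the vinyl member. The tert-butyl group comes with a synchronicity of 0.84 at the transition state of the tert-butyl member.

One further quantity can be compared across the members: the charge on the methylene end of the three-atom unit. The optimised structures carry a charge of -0.45 e on C5 at the transition state of the 2-furyl member and a charge of -0.46 e on C5 at the transition state of the isopropyl member. Next come a charge of -0.45 e on C5 at the transition state of the cyclopropyl member and a charge of -0.46 e on C5 at the transition state of the vinyl member. Beside them stands a charge of -0.45 e on C5 at the transition state of the tert-butyl member.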